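`CC[C:8](CC)=[N+:3](C)[BH-:1](C)C`

Which bonds change in this step, and where does its barrier stand among the steps of its class? Two ethyl groups sit on C8, which is double-bonded to N3; N3 carries a methyl group and a formal positive charge, and it is bonded to B1, which carries two methyl groups, the hydrogen H1 and a formal negative charge. The reaction as drawn is `CC[C:8](CC)=[N+:3](C)[BH-:1](C)C>>CC[CH:8](CC)[N:3](C)[B:1](C)C`. As drawn, from left to right, this step is a hydride shift from boron to carbon in the Lewis adduct of a borane and an imine. The step starts from the Lewis adduct of the borane and the imine, and the B-N bond stays; the saddle point and the path are computed here for that adduct alone, in the gas phase. B1 and C8 share no bond in the reactant: each is bonded to N3, so H1 passes between two neighbours of the same nitrogen. The B1-H1 bond breaks and the H1-C8 bond forms in the same step, while the C8-N3 double bond drops to a single bond. New in the product is the H1-C8 bond: C8 now bears the former H1 beside its two ethyl groups, and B1 now bears three substituents, its two methyl groups and N3. B1 and N3 are both neutral in the product. Geometries from B3LYP-D3(BJ)/def2-SVP; on them electronic energies in the gas phase, barriers from the reactant at its lowest located minimum. This step's barrier is 26.2 kcal/mol at B3LYP-D3(BJ)/def2-SVP and 27.2 kcal/mol at B3LYP-D3(BJ)/def2-TZVP: it moves by +1.0 kcal/mol. The median move among 108 steps of its class computed alike is +0.3 kcal/mol; eight of ten moves range from -0.4 kcal/mol to +0.7 kcal/mol: this step lies over the upper end of that span. In the median the class hardly moves, by +0.3 kcal/mol: what matters is the allowance; take the barrier at B3LYP-D3(BJ)/def2-SVP of a next step computed alike and add the median of its class; the barrier at B3LYP-D3(BJ)/def2-TZVP should lie within 0.7 kcal/mol of that: in the class itself that held for eight of ten or more of the steps. Left as they are, this step's two barriers are 1.0 kcal/mol apart; the median puts the sum at 26.5 kcal/mol, a distance of 0.7 kcal/mol: within the allowance; that allowance is the span's longer side from the median: a step can lie beyond the end nearer the median and within the allowance. This step is one of the 108 steps counted.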